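`CC[CH2:4][c:2]1[n:1][o:3][c:8](=O)[o:5]1`

Step notes, straight from the drawing: a propyl chain sits on ring carbon C2 through its methylene carbon C4, and ring carbon C8 carries a carbonyl oxygen outside the ring. Drawn in full, with labels: `CC[CH2:4][c:2]1[n:1][o:3][c:8](=O)[o:5]1>>CC[CH2:4][N:1]=[C:2]=[O:5].O=[C:8]=[O:3]`. As drawn, from left to right, this step is a loss of carbon dioxide from a dioxazolone to an isocyanate (the Lossen type). The left side is one molecule, a five-membered ring of two carbons, two oxygens and one nitrogen. The right side has two molecules: propyl isocyanate, `CC[CH2:4][N:1]=[C:2]=[O:5]`, and carbon dioxide, `O=[C:8]=[O:3]`. C4 passes from C2 to N1: C4-N1 forms and C4-C2 breaks. N1-O3 and C8-O5 also break, which opens the ring at two places and splits it into two pieces. C2-O5 rises to a double bond in the isocyanate. O3-C8 rises to a double bond in carbon dioxide, whose other oxygen is the carbonyl oxygen of C8. Reaction energies are differences between the separate, relaxed molecules of the two sides; the two levels differ in how the energy is computed, not in the structures: the geometries are those of B3LYP-D3(BJ)/def2-SVP; all energies are electronic energies in the gas phase. The reaction energy of this step is -42.3 kcal/mol at B3LYP/def2-SVP, -39.1 kcal/mol at B3LYP-D3(BJ)/def2-SVP: the reaction energy shifts by +3.2 kcal/mol. In this class, with 256 steps counted, shifts run from +3.2 kcal/mol to +4.2 kcal/mol in eight cases of ten, with a median of +3.5 kcal/mol; this step, one of those counted, lies at the lower end of that span. With a further step of this class in hand, the reaction energy at B3LYP-D3(BJ)/def2-SVP is estimated as the one at B3LYP/def2-SVP plus 3.5 kcal/mol, allowing 0.7 kcal/mol (how far that span reaches from its median); the margin is on the shift between the two levels alone, not on how accurate either level is. This step by the rule: -42.3 kcal/mol plus 3.5 kcal/mol comes to -38.8 kcal/mol; the value computed at B3LYP-D3(BJ)/def2-SVP is -39.1 kcal/mol; the two values lie 0.3 kcal/mol apart, inside the margin.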